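Start at the reacting carbons of `CC(C)[C:7]1=[CH:2][C@H:4]2[N:6]=[N:1][C@:3]1(C)[N:9]=[N:11]2>>CC(C)[c:7]1[c:3](C)[n:1][n:6][cH:4][cH:2]1.[N:11]#[N:9]`: the bridgehead C3 carries a methyl group, the bridgehead C4 carries a hydrogen, and C7, the ring carbon next to C3, carries an isopropyl group.

As drawn, from left to right, this step is a retro-Diels-Alder loss of dinitrogen from the bicyclic adduct of an azine and an alkyne.

The reactant `CC(C)[C:7]1=[CH:2][C@H:4]2[N:6]=[N:1][C@:3]1(C)[N:9]=[N:11]2` is a bicyclic molecule with C3 and C4 as its bridgeheads. Three bridges run between them, each two atoms long and each holding a double bond: the carbon pair C7 and C2, the nitrogen pair N1 and N6, and the nitrogen pair N9 and N11. Two bonds break, C3-N9 and N11-C4, and these are the only links between the N9 and N11 bridge and the rest of the molecule. No bond appears between atoms that were unconnected on the reactant side. N9-N11 is a double bond in the reactant and a triple bond in the departing dinitrogen, `N#N`. The other product, `C[c:3]1[n:1][n:6][cH:4][cH:2][c:7]1C(C)C`, is a single six-membered ring made of C7, C3, N1, N6, C4 and C2, with its two nitrogens side by side. C3-N1, C3-C7, C4-N6 and C4-C2, all single bonds in the reactant, gain double-bond character in this ring. The reactant's two stereocentres, C3 and C4, are gone in the product.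

Both reaction energies are taken between the separate, relaxed molecules of the two sides, the reactant side's energy being taken off the product side's; in this class one molecule becomes two; a single level serves throughout, B3LYP-D3(BJ)/def2-SVP in the gas phase, for geometries and harmonic frequencies too.

This step's reaction energy is -59.0 kcal/mol in electronic energy and -61.3 kcal/mol with zero-point energy: a correction of -2.3 kcal/mol.

Every vibration keeps some energy even at absolute zero, its zero-point energy, and the correction is the change of that energy; one molecule ends as two, so some vibrations have turned into free motion, and the product side holds less zero-point energy.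

Over all 8,900 computed steps in which one molecule becomes two, whatever their class, none larger than 27 non-hydrogen atoms, the corrections have -3.7 kcal/mol as their median, and four in five of them lie from -5.0 kcal/mol to -2.4 kcal/mol; a step of an unknown class can go by the rule by the count of molecules: take 3.7 kcal/mol off its electronic reaction energy, with a margin of 1.3 kcal/mol.

Among 54 counted steps of this class the median correction is -2.4 kcal/mol; -2.5 kcal/mol to -2.2 kcal/mol holds four in five; this step lies inside that range.

For a further step of the class: take 2.4 kcal/mol off its electronic reaction energy to obtain the one with zero-point energy; margin 0.2 kcal/mol, and at least four in five of the counted corrections lie that near the median; neither margin says how accurate a reaction energy is at this level: each measures the spread of the correction.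

On this step, by the count of molecules alone, -59.0 kcal/mol less 3.7 kcal/mol gives -62.7 kcal/mol, which lies 1.4 kcal/mol from the computed -61.3 kcal/mol: outside the count's margin of 1.3 kcal/mol.

By the class's rule the estimate is -59.0 kcal/mol less 2.4 kcal/mol, or -61.4 kcal/mol: a gap of 0.1 kcal/mol to the computed -61.3 kcal/mol, inside that rule's margin of 0.2 kcal/mol; of the two the class's rule lands nearer.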